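Two small molecules stand on the left of the drawing: `C/[CH:6]=[N+:4](/C)[O-:3].CN(C)[C:7]#[C:2]C>>CN(C)[C:7]1=[C:2](C)[C@@H:6](C)[N:4](C)[O:3]1`. On the nitrone, C6 carries a methyl group and one hydrogen, and N4 carries a methyl group. O3 bears the negative charge and N4 the positive one. On the alkyne, C7 carries the dimethylamino group and C2 carries a methyl group. Two bonds form, C6-C2 and O3-C7, and they close a five-membered ring of O3, N4, C6, C2 and C7. C6-N4 drops to a single bond, and C2 and C7 stay joined by a double bond in the product.

The step drawn here, read from left to right, is a 1,3-dipolar cycloaddition of a nitrone to an alkyne.

The forecaster reasoned that the amino group on C7 would push electron density onto C2. It reasoned that the positively charged nitrogen would make C6 the electrophilic end of the dipole. Such polarisation should lower the barrier compared with an unactivated alkyne. The forecaster judged that the methyl groups would add only slight resistance. For the overall change, the forecaster reasoned that exchanging two pi bonds for two sigma bonds would be exothermic. It expected the double bond in the ring to stay conjugated with the amino group and the ring oxygen.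

The setting, unless another is named: electronic energy, ωB97M-V/def2-TZVP//B3LYP-D3(BJ)/def2-SVP, the gas phase, with a barrier measured from the complex of the two partners. The calculation arrives at a 21.0 kcal/mol barrier at ωB97M-V/def2-TZVP//B3LYP-D3(BJ)/def2-SVP in the gas phase, in electronic energy, above the complex of the two partners. The blind forecast of 12.0 kcal/mol for the barrier in electronic energy above the complex of the two partners at ωB97M-V/def2-TZVP//B3LYP-D3(BJ)/def2-SVP in the gas phase turned out 9.0 kcal/mol too low.

Other kinds of energy put other figures on the same saddle point. Zero-point motion comes next and brings a 21.3 kcal/mol barrier at ωB97M-V/def2-TZVP//B3LYP-D3(BJ)/def2-SVP in the gas phase, in electronic energy with zero-point energy, above the complex of the two partners. Going on to enthalpy gives a 20.1 kcal/mol barrier at ωB97M-V/def2-TZVP//B3LYP-D3(BJ)/def2-SVP in the gas phase, in enthalpy, above the complex of the two partners. The next quantity is the one that enters a rate. The harmonic treatment gives a 24.3 kcal/mol barrier at ωB97M-V/def2-TZVP//B3LYP-D3(BJ)/def2-SVP in the gas phase, in free energy (harmonic, 1 atm), above the complex of the two partners, and its other standard state gives a 24.3 kcal/mol barrier at ωB97M-V/def2-TZVP//B3LYP-D3(BJ)/def2-SVP in the gas phase, in free energy (harmonic, 1 M), above the complex of the two partners. Treating the low modes separately gives a 22.9 kcal/mol barrier at ωB97M-V/def2-TZVP//B3LYP-D3(BJ)/def2-SVP in the gas phase, in free energy (low modes after Grimme, 1 atm), above the complex of the two partners, and that treatment in the other standard state gives a 22.9 kcal/mol barrier at ωB97M-V/def2-TZVP//B3LYP-D3(BJ)/def2-SVP in the gas phase, in free energy (low modes after Grimme, 1 M), above the complex of the two partners.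

Now the method behind the energies. The barrier in electronic energy above the complex of the two partners in the gas phase, always with the saddle point and the minima on both sides as optimised at B3LYP-D3(BJ)/def2-SVP, comes to 18.2 kcal/mol at B3LYP-D3(BJ)/def2-SVP, 18.8 kcal/mol at B3LYP/6-31G(d), 17.0 kcal/mol at PBE0-D3(BJ)/def2-SVP, 22.8 kcal/mol at ωB97X-D/def2-TZVP and 21.0 kcal/mol at ωB97M-V/def2-TZVP. Compared one at a time, going from B3LYP-D3(BJ)/def2-SVP to B3LYP/6-31G(d)//B3LYP-D3(BJ)/def2-SVP, in electronic energy in the gas phase, moves the barrier, counted from the complex of the two partners, by 0.6 kcal/mol: the two values count as about the same. In the next comparison, going from B3LYP-D3(BJ)/def2-SVP to PBE0-D3(BJ)/def2-SVP//B3LYP-D3(BJ)/def2-SVP, in electronic energy in the gas phase, lowers the barrier, counted from the complex of the two partners, by 1.2 kcal/mol. And in the third, going from B3LYP-D3(BJ)/def2-SVP to ωB97X-D/def2-TZVP//B3LYP-D3(BJ)/def2-SVP, in electronic energy in the gas phase, raises the barrier, counted from the complex of the two partners, by 4.6 kcal/mol.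

Solvent comes last, in four continuum settings. The barrier, counted from the complex of the two partners, moves by 0.7 kcal/mol on the way from the gas phase into a conductor-like polarizable continuum model of toluene, at B3LYP-D3(BJ)/def2-SVP, in electronic energy: the two values count as about the same, and the barrier, counted from the complex of the two partners, rises by 1.4 kcal/mol on the way from the gas phase into the SMD (solvation model based on density) continuum model of toluene, at B3LYP-D3(BJ)/def2-SVP, in electronic energy. For the other solvent, the barrier, counted from the complex of the two partners, rises by 1.2 kcal/mol on the way from the gas phase into a conductor-like polarizable continuum model of acetonitrile, at B3LYP-D3(BJ)/def2-SVP, in electronic energy, and the barrier, counted from the complex of the two partners, rises by 2.1 kcal/mol on the way from the gas phase into the SMD (solvation model based on density) continuum model of acetonitrile, at B3LYP-D3(BJ)/def2-SVP, in electronic energy.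

The step leads to the ring `CC1=C(N(C)C)ON(C)[C@@H]1C`. The step has a -40.1 kcal/mol reaction energy at B3LYP-D3(BJ)/def2-SVP in the gas phase, in electronic energy, between the minima at the two ends of the path. It also has a -44.3 kcal/mol reaction energy at ωB97M-V/def2-TZVP//B3LYP-D3(BJ)/def2-SVP in the gas phase, in electronic energy, between the minima at the two ends of the path. The blind forecast of -45.0 kcal/mol for the reaction energy in electronic energy between the minima at the two ends of the path at ωB97M-V/def2-TZVP//B3LYP-D3(BJ)/def2-SVP in the gas phase turned out 0.7 kcal/mol too low, which counts as a hit.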